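In `c1ccc([C:6]#[N+:4][CH2-:8])cc1.c1coc([C:3]#[CH:2])c1>>c1ccc([C:6]2=[N:4][CH2:8][CH:2]=[C:3]2c2ccco2)cc1`, a phenyl ring sits on C6 of the first reactant, and a furan ring, joined through the carbon next to its oxygen, sits on C3 of the second. The step drawn here, read from left to right, is a 1,3-dipolar cycloaddition of a nitrile ylide to an alkyne. In the nitrile ylide `[CH2-:8][N+:4]#[C:6]c1ccccc1`, C6 is triple-bonded to N4, which bears a formal positive charge and a single bond to C8, a methylene carbon with a formal negative charge. C6, N4 and C8 make up the three-atom unit of the ylide. The alkyne `[CH:2]#[C:3]c1ccco1` supplies the triple bond C3-C2; C3 carries no hydrogen, and C2 is the terminal carbon with one hydrogen. Two bonds form: C6-C3 joins the phenyl-bearing carbon of the ylide to the furan-bearing carbon of the alkyne, and C8-C2 joins the methylene end of the ylide to the terminal alkyne carbon. The product `[CH:2]1=[C:3](c2ccco2)[C:6](c2ccccc2)=[N:4][CH2:8]1` holds a new five-membered ring of one nitrogen and four carbons, and it carries no formal charges. In that ring, C6 bears the phenyl ring and a double bond to N4, C3 bears the furan ring and a double bond to C2, C2 bears its hydrogen, and C8 is a methylene carbon between N4 and C2. One level throughout, B3LYP-D3(BJ)/def2-SVP, gas phase, geometries and harmonic frequencies included; in this class two molecules meet at the saddle point; each barrier is taken from the separated molecules. Zero-point energy is what a molecule's vibrations keep at absolute zero; a barrier takes in its change from starting point to saddle point. This step's barrier: 2.8 kcal/mol in electronic energy, 3.5 kcal/mol with zero-point energy; the correction is +0.7 kcal/mol. In the 167 steps counted for this class the median correction is +0.9 kcal/mol, four in five from +0.5 kcal/mol to +1.2 kcal/mol; this step's correction lies inside that range. An estimate for a further step of the class: its electronic barrier and 0.9 kcal/mol on top, give or take 0.4 kcal/mol; at least four counted steps in five bear that out. For this step the sum is 3.7 kcal/mol, the computed barrier 3.5 kcal/mol: a gap of 0.2 kcal/mol, inside the margin.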